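Two molecules stand on the left of the drawing: `CC(=O)O[C:5]([CH:9]=[CH2:6])=[CH2:8].CCOC(=O)[C:2]#[CH:1]>>CCOC(=O)[C:2]1=[CH:1][CH2:6][CH:9]=[C:5](OC(C)=O)[CH2:8]1`. The first holds a chain of four carbons, C8, C5, C9 and C6, with methylene ends at C8 and C6. C5 bears an acetoxy group through its oxygen, and C9 bears a hydrogen. The second molecule is an alkyne, in which C2 bears the ethyl ester group and C1 bears a hydrogen. Two bonds form, C6-C1 and C8-C2, and they join the methylene ends to the alkyne carbons. C9-C5 rises to a double bond. C6-C9 drops to a single bond. C5-C8 drops to a single bond. C1-C2 drops to a double bond. In the product, C2 still carries the ester and C5 still carries the acetoxy group. At the transition state the reacting atoms form a ring of six atoms.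

As drawn, from left to right, this step is a Diels-Alder reaction with an alkyne as the dienophile. Turning an acyl group about its bond to the alkyne carbon can give more than one saddle point, and only one of them is given here, so its barrier is not shown to be the lowest; in a check of twelve reactions of ester and ketone alkynes (b3lyp-d3bj with def2-svp, three starts each, one group turned) two or three were found, the next about as high as the lowest on ten.

From the structures one would expect the oxygen on C5 to raise the filled frontier orbital of the diene. The forecaster reasoned that the ester on C2 should lower the empty frontier orbital of the alkyne. Both groups were expected to bring the barrier below that of the parent system. The forecaster argued that a triple bond must bend and that an alkyne with one ester should react more sluggishly than the corresponding alkene. For the whole step, the forecaster reasoned that two pi bonds would be traded for two new single bonds and that the conversion of the alkyne would add particularly to the energy released.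

The first question for the calculation is how high the saddle point stands. Unless something else is named, barriers are counted from the separated molecules and given in electronic energy, in the gas phase, at ωB97M-V/def2-TZVP//B3LYP-D3(BJ)/def2-SVP. The calculation arrives at a barrier that comes to 18.4 kcal/mol above the separated molecules, in electronic energy at ωB97M-V/def2-TZVP//B3LYP-D3(BJ)/def2-SVP in the gas phase. The blind forecast of 18.0 kcal/mol for the barrier in electronic energy above the separated molecules at ωB97M-V/def2-TZVP//B3LYP-D3(BJ)/def2-SVP in the gas phase was 0.4 kcal/mol too low, which counts as a hit.

Side by side, with the saddle point and the minima on both sides kept as optimised at B3LYP-D3(BJ)/def2-SVP, the barrier in electronic energy above the separated molecules in the gas phase comes to 11.6 kcal/mol at B3LYP-D3(BJ)/def2-SVP, 17.2 kcal/mol at M06-2X/6-311+G(d,p), 12.6 kcal/mol at PBE0-D3(BJ)/def2-TZVP and 18.4 kcal/mol at ωB97M-V/def2-TZVP. Two shifts stand beside these figures. In the first, from B3LYP-D3(BJ)/def2-SVP to M06-2X/6-311+G(d,p)//B3LYP-D3(BJ)/def2-SVP the barrier, counted from the separated molecules, rises by 5.6 kcal/mol; both barriers are in electronic energy in the gas phase. In the second, from B3LYP-D3(BJ)/def2-SVP to PBE0-D3(BJ)/def2-TZVP//B3LYP-D3(BJ)/def2-SVP the barrier, counted from the separated molecules, moves by 1.0 kcal/mol: the two values count as about the same; both barriers are in electronic energy in the gas phase.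

What remains is where the step leads. The path has a reaction energy that comes to -68.6 kcal/mol between the minima at the two ends of the path, in electronic energy at ωB97M-V/def2-TZVP//B3LYP-D3(BJ)/def2-SVP in the gas phase. The geometry level yields a reaction energy that comes to -68.1 kcal/mol between the minima at the two ends of the path, in electronic energy at B3LYP-D3(BJ)/def2-SVP in the gas phase. The two sides show a reaction energy that comes to -73.1 kcal/mol between the separate, relaxed molecules of the two sides, in electronic energy at ωB97M-V/def2-TZVP//B3LYP-D3(BJ)/def2-SVP in the gas phase. The blind forecast of -42.0 kcal/mol for the reaction energy in electronic energy between the separate, relaxed molecules of the two sides at ωB97M-V/def2-TZVP//B3LYP-D3(BJ)/def2-SVP in the gas phase was 31.1 kcal/mol too high.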